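How should I read this step, `CCC[C:8]#[N+:3][S-:7].C[C:5]#[C:9]C=O>>CCC[c:8]1[n:3][s:7][c:9](C=O)[c:5]1C`, and how far can I carry its numbers?

Start from the groups at the reacting atoms. In the nitrile sulfide `CCC[C:8]#[N+:3][S-:7]`, a propyl group sits on C8, while N3 and S7 carry no group at all; C8 is triply bonded to N3, and N3 is bonded to S7, with a formal plus charge on N3 and a formal minus charge on S7. In the alkyne `C[C:5]#[C:9]C=O`, C5 bears a methyl group and C9 a formyl group, and a triple bond joins C5 to C9.

As drawn, from left to right, this step is a 1,3-dipolar cycloaddition of a nitrile sulfide to an alkyne.

The product `CCC[c:8]1[n:3][s:7][c:9](C=O)[c:5]1C` is an isothiazole, a single five-membered ring of C8, N3, S7, C9 and C5 with no formal charges. Two bonds form: C8-C5 joins the propyl-bearing carbon of the nitrile sulfide to the methyl-bearing carbon of the alkyne, and S7-C9 joins the sulfur to the formyl-bearing carbon. No link between two atoms is gone. C8-N3 and C5-C9, each drawn triple on the left, stand as ring bonds on the right.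

The comparison is of electronic energies in the gas phase; the two levels differ in how the energy is computed, not in the structures: the geometries are those of B3LYP-D3(BJ)/def2-SVP; by reaction energy is meant the difference between the separate, relaxed molecules of the two sides. From B3LYP-D3(BJ)/def2-SVP to B3LYP-D3(BJ)/def2-TZVP this step's reaction energy goes from -80.6 kcal/mol to -77.1 kcal/mol; that is a shift of +3.5 kcal/mol. Over 396 counted steps of this class, shifts run from +1.8 kcal/mol to +4.3 kcal/mol in eight cases of ten, with a median of +3.0 kcal/mol; this step, one of those counted, lies inside that span. On a further step of the class, add 3.0 kcal/mol to its reaction energy at B3LYP-D3(BJ)/def2-SVP to estimate the one at B3LYP-D3(BJ)/def2-TZVP; 1.3 kcal/mol is the margin, as far as that span reaches from the median; such a margin covers the move from one level to the other and says nothing of the error left at the second. For this step the rule yields -80.6 kcal/mol plus 3.0 kcal/mol, that is -77.6 kcal/mol, against -77.1 kcal/mol at B3LYP-D3(BJ)/def2-TZVP, 0.5 kcal/mol away, inside the margin.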